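`C[CH2:7][OH:3].FC(F)(F)[C:9](C1OCCO1)=[O:5]`

Both reactions start from ethanol, `CCO`, and a ketone whose carbonyl carbon C9 bears a trifluoromethyl group and the double-bonded O5. For the 1,3-dioxolan-2-yl member the step is drawn as `C[CH2:7][OH:3].FC(F)(F)[C:9](C1OCCO1)=[O:5]>>C[CH:7]=[O:3].FC(F)(F)[C@H:9](C1OCCO1)[OH:5]`. H7 passes from C7 to C9 and H3 passes from O3 to O5, giving the aldehyde `C[CH:7]=[O:3]` and the alcohol `[OH:5][C@@H:9](C1OCCO1)C(F)(F)F`. H7-C9 and H3-O5 form, while H7-C7 and O3-H3 break; C7-O3 rises to a double bond and C9-O5 drops to a single bond. The one change is the remaining group on C9: the 1,3-dioxolan-2-yl group in `O=C(C1OCCO1)C(F)(F)F` and the pentafluorophenyl group in `O=C(c1c(F)c(F)c(F)c(F)c1F)C(F)(F)F`. This group thus stands directly on an atom that receives a new bond.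

From the structures alone, the forecaster reasoned that the barrier would turn on how electrophilic C9 is and on how much stabilisation the ketone must give up on the way to the transition state. The pentafluorophenyl ring should withdraw electrons, but its conjugation with the carbonyl would have to be given up, and its two ortho fluorines would repel the incoming oxygen of ethanol. The two oxygens of the 1,3-dioxolan-2-yl group were expected to make C9 very electrophilic, and no conjugation would be lost there. The forecaster concluded that the 1,3-dioxolan-2-yl member would have the lower barrier and would sit below the other by a clear gap.

Unless something else is named, an energy here is an electronic energy at ωB97M-V/def2-TZVP on geometries from B3LYP-D3(BJ)/def2-SVP in the gas phase and a barrier is counted from the separated molecules. The blind forecast that the 1,3-dioxolan-2-yl member would have the lower barrier holds: the barrier in electronic energy above the separated molecules at ωB97M-V/def2-TZVP//B3LYP-D3(BJ)/def2-SVP in the gas phase for the pentafluorophenyl member, 22.4 kcal/mol, is higher than that for the 1,3-dioxolan-2-yl member, 20.1 kcal/mol. On the separation between the two, the blind forecast of 2.5 kcal/mol for the gap by which the 1,3-dioxolan-2-yl member would lie below the other, both barriers taken in electronic energy above the separated molecules at ωB97M-V/def2-TZVP//B3LYP-D3(BJ)/def2-SVP in the gas phase, came out 0.2 kcal/mol too large, which counts as a hit. In the calculation, the barrier in electronic energy above the separated molecules at ωB97M-V/def2-TZVP//B3LYP-D3(BJ)/def2-SVP in the gas phase of the pentafluorophenyl member lies 2.3 kcal/mol above that of the 1,3-dioxolan-2-yl member.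

The transition states come next. Charges are IAO charges and bond orders are Wiberg bond orders in the IAO basis, at B3LYP-D3(BJ)/def2-SVP. The varied group stands on C9. The next question is how H7 stands between C7 and C9. Here, at the transition state of the 1,3-dioxolan-2-yl member, H7-C7 and H7-C9 are about equally far along, and H7-C7 and H7-C9 are about equally far along at the transition state of the pentafluorophenyl member. In the other hydrogen transfer, that of H3 between O3 and O5, at the transition state of the 1,3-dioxolan-2-yl member, H3-O5 and O3-H3 are about equally far along, and O3-H3 and H3-O5 are about equally far along at the transition state of the pentafluorophenyl member. Along the path, the transition state is central in both members. Across the reacting atoms, the two members are about the same in the share of its change in bond order that H7-C9 has made, the share of its change in bond order that H3-O5 has made, the share of its change in bond order that H7-C7 has made, the share of its change in bond order that O3-H3 has made, the charge on H7, the charge on C7, the charge on O3 and the charge on H3, all at the transition state.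

Two charges at the carbonyl stand apart: the charge on C9 at the transition state of the 1,3-dioxolan-2-yl member, 0.17 e, is more negative than that at the transition state of the pentafluorophenyl member, 0.21 e, and the charge on O5 at the transition state of the pentafluorophenyl member, -0.46 e, is more positive than that at the transition state of the 1,3-dioxolan-2-yl member, -0.49 e. As for where the step ends, the reaction energy in electronic energy between the separate, relaxed molecules of the two sides at ωB97M-V/def2-TZVP//B3LYP-D3(BJ)/def2-SVP in the gas phase for the 1,3-dioxolan-2-yl member, -12.3 kcal/mol, is lower than that for the pentafluorophenyl member, -11.1 kcal/mol. Finally, the barrier in electronic energy above the separated molecules at B3LYP-D3(BJ)/def2-SVP in the gas phase for the 1,3-dioxolan-2-yl member, 10.0 kcal/mol, is lower than that for the pentafluorophenyl member, 13.3 kcal/mol.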